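`CO[c:4]1c2c(c[cH:8][c:3]1-[c:7]1[c:2]([C:6](=O)[O:9]C)c(C)c[o:5]1)C(C)(C)CCC2` is compound P. At one end of it lies a saturated ring in which a single carbon carries paired methyl groups; this ring is fused to a benzene ring, and around that benzene ring the path reaches C3, which is bonded to C7 of a furan ring holding a methyl ester and a methyl group. `CN[C:15](=O)[c:13]1ccc(F)[cH:16][c:14]1-[c:17]1[n:10]([C:12](C)(C)C)c2ccc(-c3cnc(N)nc3)cc2[n:11]1` is compound Q. Its far end is an aminopyrimidine, attached to the benzene half of a benzimidazole; the path crosses into the imidazole ring and reaches C17, which is bonded to C14 of a fluorinated benzene ring that also holds a methylamide. The step, each time, is the passage of two linked aromatic rings through a common plane. In both drawings the axis joins a benzene ring to a heteroaromatic ring, and an acyl group stands beside it. OrbMol v2 (a neural network potential) gave both energies and geometries. The acyl group lies on the heteroaromatic side in compound P and on the benzene side in compound Q. The molecules differ in more than the groups next to the axis. The fused saturated ring of compound P, and the fluorine and aminopyrimidine of compound Q, all stand away from the axis.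

Next to the axis of compound P, O5 is bare, C2 bears an acyl carbon, C8 bears a hydrogen and C4 bears a methoxy group. In the flat form of compound P C2 lines up with C8, and O5 with C4. C6 is the carbonyl carbon of the methyl ester, and O9 is its methoxy oxygen. The twist of one ring against the other of compound P goes from about 70° at the start to 6° in the transition structure and to about 65° at the end. The group joined through C6-C2 of compound P turns as well. At the saddle point, where C2 of compound P meets C8, O9···H8 is down to 2.23 Å. Values are gas-phase electronic energy, counted from the first minimum. The passage requires a climb of 6.5 kcal/mol to the saddle point for compound P. A single starting conformer stands behind each barrier. The end minus the start of compound P is 0.2 kcal/mol, too little to call one the lower. The potential aims to copy ωB97M-V in def2-TZVPD.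

Around C14-C17 of compound Q, C13 bears an acyl carbon, C16 bears a hydrogen, N10 bears a branched alkyl carbon and N11 is bare. In the flat form of compound Q C13 lines up with N11, and C16 with N10. C15 is the carbonyl carbon of the methylamide, and C12 is the central carbon of the tert-butyl group. The twist about C14-C17 of compound Q moves from about 75° through 2° at the saddle to about 80°. A turn about C15-C13 of compound Q comes with the motion. The group joined through N10-C12 of compound Q turns as well. On the edge where C13 of compound Q faces N11, the closest contact at the transition state is C15···N11 at 2.52 Å. The same kind of passage here demands a barrier of 19.3 kcal/mol for compound Q. The second minimum of compound Q sits 2.6 kcal/mol above the first. Each molecule has one computed transition state here, and others may exist. Set side by side, the two saddle points face the acyl-bearing ring atom toward a hydrogen-bearing carbon in the first molecule and toward a bare nitrogen in the second. Compound P passes over a barrier 12.8 kcal/mol lower than that of compound Q.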